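In `C1CC1[N+:6](=[CH2:7])[O-:8].CN(C)[C:2]#[N:3]>>CN(C)[C:2]1=[N:3][CH2:7][N:6](C2CC2)[O:8]1` a cyclopropyl group sits on N6 of the nitrone, and a dimethylamino group sits on C2 of the cyanamide. In the nitrone, N6 carries the formal plus charge, O8 carries the formal minus charge, and N6 is double-bonded to C7, a methylene end with its two hydrogens. The partner is dimethylcyanamide: C2 is triple-bonded to N3, and N3 carries no group at all. The reaction joins the two molecules at two places: C7-N3 forms between the methylene carbon and the nitrile nitrogen, and O8-C2 forms between the nitrone oxygen and the nitrile carbon. C7-N6 drops to a single bond, and N3-C2 drops from a triple to a double bond. The two new bonds close a ring of five atoms in the product, with no formal charge on N6 or O8, and C7 is now a methylene between N3 and N6.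

The numbers of 32 reactions of our own computing, each, as drawn, a 1,3-dipolar cycloaddition of a nitrone to a nitrile, stand together on a card (a summary in numbers, counted over reactions of one class) of this reaction's class; without exception they pair a nitrone with a cyanoformate ester, a carbamoyl cyanide, a sulfonyl cyanide or an N,N-disubstituted cyanamide. Energies are electronic energies at ωB97M-V/def2-TZVP//B3LYP-D3(BJ)/def2-SVP in the gas phase; a barrier counts from the separated molecules. Half of the card's barriers lie under 7.8 kcal/mol, half over it; the middle eight tenths reach from 3.2 kcal/mol to 12.9 kcal/mol. As an estimate for a member left out, the median of the others has a mean absolute error of 3.6 kcal/mol; for 19% of the members it lies within two kcal/mol. For this reaction the estimate, the median of the other members, is 7.4 kcal/mol. 13.0 kcal/mol is the barrier from this reaction's own calculation. Among the card's barriers this one lies at the upper edge of the span that holds eight of ten, within 0.1 kcal/mol of that end. By 5.6 kcal/mol the estimate is too low: a miss larger than the card's mean error, 3.6 kcal/mol. At the saddle point, the card has C7-N3 between 1.98 Å and 2.14 Å in eight of ten reactions and estimates 2.06 Å; calculated: 2.07 Å; the card has O8-C2 between 1.76 Å and 1.98 Å in eight of ten reactions and estimates 1.82 Å; calculated: 1.99 Å.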